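Which bonds have to be made and broken in `N#Cc1cccc(/[N:5]=[CH:4]/[CH:2]=[N+:7]=[N-:1])c1>>N#Cc1cccc(-[n:5]2[cH:4][cH:2][n:7][n:1]2)c1`? As drawn, from left to right, this step is a ring closure of an alpha-diazoimine to a 1,2,3-triazole. You have to make one bond, N5-N1, and as drawn you break none. What do you have on the left? An open chain on an aryl ring: N5 is the imine nitrogen, doubly bonded to C4, C4 is singly bonded to the diazo carbon C2, and N7 and N1 end the chain as the diazo group, with a formal plus charge on N7 and a formal minus charge on N1. And on the right? You have one molecule with a five-membered ring of three nitrogens and two carbons. Where does the new bond go? N1, the end of the chain, closes onto N5, the imine nitrogen. Now write the new ring with alternating single and double bonds. N5-C4 and C2-N7 each drop to a single bond, and C4-C2 rises to a double bond. Both formal charges are gone on the product side. What sits at the reacting atoms? N5 bears the aryl ring, whose cyano group stands meta to N5. C4 and C2 each carry one hydrogen, and N1 carries no substituent.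

Both reaction energies are taken between the minima at the two ends of the path, the reactant side's energy being taken off the product side's; everything here is at B3LYP-D3(BJ)/def2-SVP in the gas phase, the geometries and harmonic frequencies too; in this class one molecule becomes another; free energies are for ideal gases at 298.15 K, each species at 1 atm. The correction of this step is +3.3 kcal/mol: its reaction energy is -16.4 kcal/mol in electronic energy and -13.1 kcal/mol in free energy. The entropy term alone comes to +2.0 kcal/mol: as many molecules leave as entered, and what changes is mostly vibration; the rest of the correction, +1.3 kcal/mol, is zero-point energy and thermal enthalpy. Across all classes, over 550 computed steps in which one molecule becomes another (none larger than 23 non-hydrogen atoms), the corrections have their median at +0.7 kcal/mol; -1.8 kcal/mol to +3.6 kcal/mol holds four in five; for any such step of a class not counted here: add 0.7 kcal/mol to its electronic reaction energy; margin 2.9 kcal/mol. Among 38 counted steps of this class the median correction is +3.4 kcal/mol; +2.9 kcal/mol to +3.9 kcal/mol holds four in five; the step told here stands inside that range. For a further step of the class: add 3.4 kcal/mol to its electronic reaction energy to obtain the one in free energy; margin 0.5 kcal/mol, as far as that range reaches from the median; the margins told here describe the correction's spread, not the reaction energy's accuracy. For this step the coarser estimate is -15.7 kcal/mol, the computed value -13.1 kcal/mol: 2.6 kcal/mol away, inside the coarser rule's margin of 2.9 kcal/mol. By the class's median, -16.4 kcal/mol plus 3.4 kcal/mol, the estimate for this step is -13.0 kcal/mol: a gap of 0.1 kcal/mol to the computed -13.1 kcal/mol, inside the class's margin of 0.5 kcal/mol; on this step the class's rule is the closer of the two.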